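`O=[N+]([O-])c1cccc([C:3]2=[C:5](C(F)(F)F)[CH2:9][C:4](=[O:2])[CH2:8]2)c1`

Start with the bonds C8-C4 and C9-C4 in this reaction: `O=[N+]([O-])c1cccc([C:3]2=[C:5](C(F)(F)F)[CH2:9][C:4](=[O:2])[CH2:8]2)c1>>[O+:2]#[C-:4].O=[N+]([O-])c1cccc([C:3](=[CH2:8])[C:5](C(F)(F)F)=[CH2:9])c1`. The step drawn here, read from left to right, is a cheletropic loss of carbon monoxide from a cyclic ketone to a diene. Both have to break, and both end at the carbonyl carbon C4. What do you have on the left? One molecule, a five-membered ring of C3, C5, C9, C4 and C8. C4 is double-bonded to O2, and its two ring neighbours are the methylene carbons C8 and C9. Across the ring from C4 lies the double bond C3-C5. C3 carries a benzene ring with a nitro group meta to the point of attachment, and C5 carries a trifluoromethyl group. What do you have on the right? Two molecules. C4 and O2 make up carbon monoxide, with O2 as the sole partner of C4; the C4-O2 link is drawn as a triple bond, with a positive formal charge on O2 and a negative one on C4. Does a bond appear between atoms that were apart on the left? No: every pair joined on the right is joined on the left as well. The other product is an open chain of four carbons, C8, C3, C5 and C9, with methylene groups at its ends. C8-C3 rises to a double bond and C5-C9 rises to a double bond, while C3-C5 drops to a single bond. No structure was relaxed in a solvent model: each such model acts on the gas-phase geometries as they are; every barrier is taken from the reactant at its lowest located minimum; every barrier here is an electronic energy at B3LYP-D3(BJ)/def2-SVP. This step has a barrier of 54.9 kcal/mol in the gas phase and one of 57.1 kcal/mol in a conductor-like polarizable continuum model of acetonitrile; the shift with the change of medium is +2.2 kcal/mol. In the class as counted, 453 steps, the same change of medium shifts the barrier by +1.9 kcal/mol in the median, and by +1.0 kcal/mol to +2.4 kcal/mol in eight of ten; this step is one of the counted; it lies within that span. Should a further step of the class come up, the barrier in the gas phase plus 1.9 kcal/mol serves as the estimate of the one in the conductor-like model of acetonitrile, plus or minus 0.9 kcal/mol (so far does the span reach from its median); the margin speaks of the shift alone and leaves open whether the continuum model is right. With this step's own numbers the rule reads 54.9 kcal/mol plus 1.9 kcal/mol, or 56.8 kcal/mol, while the conductor-like model of acetonitrile gives 57.1 kcal/mol, so that 0.3 kcal/mol lies between the two, inside the margin; without the 1.9 kcal/mol of the rule the gap is 2.2 kcal/mol.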